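Study notes, groups first, read off the drawing: `C/[N:5]=[N+:3](\C)[N-:4]C(=O)C(F)(F)F.CCO[C:7]#[CH:6]>>CCO[C:7]1=[CH:6][N:5](C)[N:3](C)[N:4]1C(=O)C(F)(F)F`. N5 carries a methyl group, N3 carries a methyl group and the formal plus charge, and N4 carries the formal minus charge and the trifluoroacetyl group. In the other molecule, C7 bears the ethoxy group and C6 bears a hydrogen. The two new bonds are N5-C6 and N4-C7. They close a five-membered ring with N3 inside it.

As drawn, from left to right, this step is a 1,3-dipolar cycloaddition of an azimine to an alkyne.

Before any calculation, what would the structures suggest? The forecaster reasoned that one partner was strongly electron-poor and the other strongly electron-rich, so it expected a small frontier orbital gap. The forecaster judged the dipole to be intrinsically reactive, with weak nitrogen-nitrogen bonding. It expected some cost all the same, since the two partners would have to be brought together and the alkyne bent. For the overall energy change, the forecaster reasoned that trading the triple bond and the dipole for two new sigma bonds and a ring double bond should be strongly downhill. It thought that some lost delocalisation at N4 would temper this.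

Now the calculation. For the energies, unless something else is named, an energy here is an electronic energy at ωB97M-V/def2-TZVP on geometries from B3LYP-D3(BJ)/def2-SVP in the gas phase, and a barrier is counted from the separated molecules. The saddle point sits at an 11.6 kcal/mol barrier in electronic energy above the separated molecules at ωB97M-V/def2-TZVP//B3LYP-D3(BJ)/def2-SVP in the gas phase. The blind forecast of 14.0 kcal/mol for the barrier in electronic energy above the separated molecules at ωB97M-V/def2-TZVP//B3LYP-D3(BJ)/def2-SVP in the gas phase came out 2.4 kcal/mol too high.

Next, the kind of energy, one step at a time. With zero-point energy included, the same saddle point carries a 12.3 kcal/mol barrier in electronic energy with zero-point energy above the separated molecules at ωB97M-V/def2-TZVP//B3LYP-D3(BJ)/def2-SVP in the gas phase. Enthalpy comes next, with an 11.9 kcal/mol barrier in enthalpy above the separated molecules at ωB97M-V/def2-TZVP//B3LYP-D3(BJ)/def2-SVP in the gas phase. Free energy comes in as a 26.3 kcal/mol barrier in free energy (harmonic, 1 atm) above the separated molecules at ωB97M-V/def2-TZVP//B3LYP-D3(BJ)/def2-SVP in the gas phase. Changing the treatment of the low modes gives a 26.5 kcal/mol barrier in free energy (low modes after Grimme, 1 atm) above the separated molecules at ωB97M-V/def2-TZVP//B3LYP-D3(BJ)/def2-SVP in the gas phase. The standard state of a free energy is the reference to which each species is pinned: a fixed pressure for a gas or, for a dissolved species, a fixed molar concentration. On the molar reference the calculation arrives at a 24.4 kcal/mol barrier in free energy (harmonic, 1 M) above the separated molecules at ωB97M-V/def2-TZVP//B3LYP-D3(BJ)/def2-SVP in the gas phase. The Grimme treatment on that reference gives a 24.6 kcal/mol barrier in free energy (low modes after Grimme, 1 M) above the separated molecules at ωB97M-V/def2-TZVP//B3LYP-D3(BJ)/def2-SVP in the gas phase.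

Then the level of theory: the barrier in electronic energy above the separated molecules in the gas phase, always with the saddle point and the minima on both sides as optimised at B3LYP-D3(BJ)/def2-SVP, comes to 3.7 kcal/mol at B3LYP-D3(BJ)/def2-SVP, 12.6 kcal/mol at B3LYP/6-31G(d), 2.9 kcal/mol at B3LYP-D3(BJ)/6-31G(d), 6.7 kcal/mol at M06-2X/6-31G(d) and 11.6 kcal/mol at ωB97M-V/def2-TZVP. Taking the shifts one by one, going from B3LYP-D3(BJ)/def2-SVP to B3LYP/6-31G(d)//B3LYP-D3(BJ)/def2-SVP, in electronic energy in the gas phase, raises the barrier, counted from the separated molecules, by 8.9 kcal/mol. With dispersion switched back on, going from B3LYP-D3(BJ)/def2-SVP to B3LYP-D3(BJ)/6-31G(d)//B3LYP-D3(BJ)/def2-SVP, in electronic energy in the gas phase, moves the barrier, counted from the separated molecules, by 0.8 kcal/mol, which counts as about the same. For the remaining functional, going from B3LYP-D3(BJ)/def2-SVP to M06-2X/6-31G(d)//B3LYP-D3(BJ)/def2-SVP, in electronic energy in the gas phase, raises the barrier, counted from the separated molecules, by 3.0 kcal/mol.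

Where does the step lead? The path ends in a reaction energy in electronic energy between the minima at the two ends of the path at ωB97M-V/def2-TZVP//B3LYP-D3(BJ)/def2-SVP in the gas phase that comes to -49.8 kcal/mol. The calculation also has a reaction energy in electronic energy between the minima at the two ends of the path at B3LYP-D3(BJ)/def2-SVP in the gas phase that comes to -49.6 kcal/mol. The two sides then show a reaction energy in electronic energy between the separate, relaxed molecules of the two sides at ωB97M-V/def2-TZVP//B3LYP-D3(BJ)/def2-SVP in the gas phase that comes to -65.2 kcal/mol. The blind forecast of -45.0 kcal/mol for the reaction energy in electronic energy between the separate, relaxed molecules of the two sides at ωB97M-V/def2-TZVP//B3LYP-D3(BJ)/def2-SVP in the gas phase came out 20.2 kcal/mol too high.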